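The 2-methoxyphenyl member: `[CH2:5]=[O+:8][O-:2].COc1ccccc1[CH:3]=[CH2:7]>>COc1ccccc1[C@@H:3]1[O:2][O:8][CH2:5][CH2:7]1`. The dimethylcarbamoyl member: `[CH2:5]=[O+:8][O-:2].CN(C)C(=O)[CH:3]=[CH2:7]>>CN(C)C(=O)[C@H:3]1[O:2][O:8][CH2:5][CH2:7]1`. Taken from left to right as drawn, the one reaction is a 1,3-dipolar cycloaddition of a carbonyl oxide to an alkene and so is the other.

Both members start from the same carbonyl oxide, a chain of three atoms: the methylene carbon C5, the central oxygen O8 with a positive formal charge, and the end oxygen O2 with a negative one. Its partner on the left-hand side is in each case an alkene whose double bond joins C3 to the bare methylene end C7. Each right-hand side is one neutral molecule with a five-membered ring of three carbons and two neighbouring oxygens. Going round that ring, C3 is bonded to O2, O2 to O8, O8 to C5, C5 to C7, and C7 to C3. Two bonds form: C5-C7 and O2-C3. C5-O8 drops to a single bond, and so does C7-C3.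

The group that changes stands on C3, an atom whose bonds change, on both sides of the arrow. In the 2-methoxyphenyl member it is a benzene ring joined to C3 through one ring carbon, with the methoxy group on the neighbouring ring carbon. In the dimethylcarbamoyl member it is a carbonyl carbon joined to C3, and that carbon also bears a dimethylamino nitrogen. On the left-hand side C3 is an alkene carbon; on the right-hand side it is a ring carbon bonded to O2.

The level B3LYP-D3(BJ)/def2-SVP and electronic energy are common to the four reaction energies; a reaction energy is, for both members, the difference between the separate, relaxed molecules of the two sides, left-hand side subtracted from right-hand side; the structures of reactants and products were optimised once, in the gas phase, and both media use them; two reaction energies within 1.0 kcal/mol of each other are too close to call; otherwise the more negative one is named as the lower. In the gas phase the reaction energy of the 2-methoxyphenyl member is -67.7 kcal/mol and that of the dimethylcarbamoyl member -68.8 kcal/mol; the difference comes to 1.1 kcal/mol, and the lower value belongs to the dimethylcarbamoyl member. The 2-methoxyphenyl member's reaction energy in a conductor-like polarizable continuum model of acetonitrile amounts to -62.7 kcal/mol, the dimethylcarbamoyl member's to -62.7 kcal/mol; the two are the same to the tenth: too close to call. Run the dimethylcarbamoyl member's reaction forwards and the 2-methoxyphenyl member's backwards, on paper: the energy of that exchange is the dimethylcarbamoyl member's reaction energy less the 2-methoxyphenyl member's. As the medium changes, the 2-methoxyphenyl member's reaction energy shifts by +5.0 kcal/mol, the dimethylcarbamoyl member's by +6.1 kcal/mol; that takes the difference from -1.1 kcal/mol to 0.0 kcal/mol: a change of 1.1 kcal/mol. Within the class (196 counted pairs from 175 reactions), the median sizes are 4.6 kcal/mol for the shift of a reaction energy and 0.6 kcal/mol for the change of a difference; in eight pairs out of ten the change stays at 1.1 kcal/mol or less; a lower member is named in the gas phase in 136 pairs; in the conductor-like model of acetonitrile that member stays lower in 127, gives way in none, and the call is too close in 9; that count includes this pair. If the pair is a new one of this class, the difference in the gas phase serves as the estimate in the conductor-like model of acetonitrile, to within 1.1 kcal/mol eight times out of ten; the ranking is kept in 127 of 136 ranked pairs; single reaction energies are shifted at least twice as much, 4.6 kcal/mol against 0.6 kcal/mol in the median; whether the continuum model is right in itself, these counts do not say. In this pair the difference changes by 1.1 kcal/mol, within the rule's 1.1 kcal/mol; the ranking that can be given in the gas phase, with the dimethylcarbamoyl member lower, is too close to call in the conductor-like model of acetonitrile.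

How often such an estimate holds was counted on some computed cases of the class; for further cases it may hold less often.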